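How far can someone get on this reaction from the drawn structures alone, with no calculation to lean on?

Let us begin with what the forecaster could see, and what not. It had the two molecules as drawn, the bonds that change, the level and the medium, and it had no number of the calculation in front of it: no energy, no length, no bond order. The reaction it looked at is `Br[C:7]([CH:1]=[CH2:6])=[CH2:9].O=C1C=C(Br)C(=O)[CH:2]=[CH:8]1>>O=C1C=C(Br)C(=O)[C@@H:2]2[CH2:6][CH:1]=[C:7](Br)[CH2:9][C@H:8]12`. The step drawn here, read from left to right, is a Diels-Alder reaction. Partner A is `[CH2:6]=[CH:1][C:7](=[CH2:9])Br`, which bears C1, C6, C7 and C9, and partner B is `O=C1[CH:8]=[CH:2]C(=O)C(Br)=C1`, which bears C2 and C8.

Read the drawing carefully. In partner A, C6 and C9 are the two terminal methylene carbons, C1 and C7 are the inner carbons, and the bromine sits on C7. In partner B, C2 and C8 are the two ring carbons of one double bond, each joined to a carbonyl carbon, and the bromine sits on the other double bond of the six-membered ring. Two bonds form, C6-C2 and C9-C8. The drawn product shows what else has to happen: C1-C7 rises to a double bond, while C6-C1, C7-C9 and C2-C8 each drop to a single bond. A new ring of six carbon atoms closes, fused to the old ring at C2 and C8.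

The forecaster reasoned toward three things: a barrier, two lengths and the look of the transition state. The forecaster judged partner B to be a strongly activated dienophile. It reasoned that both carbonyl groups flanking C2-C8 would withdraw electron density, and it thought the bromine on the far double bond would lower the acceptor orbital further. The forecaster assumed the bromine on C7 would have a small net effect on the barrier. It concluded that the barrier should be low.

The forecaster argued that a symmetric double bond at C2-C8 should give two forming bonds of nearly equal length. It thought C9 would be the more electron-rich end of partner A, and it concluded that C9-C8 should come out slightly longer than C6-C2, but this runs the usual rule backwards: the more electron-rich end of a diene normally makes the shorter forming bond to an electron-poor dienophile. The forecaster expected partner A to stay largely intact at the transition state, and it concluded that this point should be early.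

Now to the calculation, starting with the energy. The level is ωB97M-V/def2-TZVP//B3LYP-D3(BJ)/def2-SVP in the gas phase, the energies are given in electronic energy and a barrier is counted from the separated molecules, unless something else is named. The transition state computed for this step is the exo one. Keeping the structures of the saddle point and of the minima on both sides as B3LYP-D3(BJ)/def2-SVP gave them, the barrier in electronic energy above the separated molecules in the gas phase is 9.0 kcal/mol at B3LYP-D3(BJ)/def2-SVP, 19.2 kcal/mol at B3LYP/6-31G(d), 15.2 kcal/mol at M06-2X/def2-TZVP, 13.2 kcal/mol at ωB97X-D/def2-SVP and 15.7 kcal/mol at ωB97M-V/def2-TZVP. The blind forecast of 13.5 kcal/mol for the barrier in electronic energy above the separated molecules at ωB97M-V/def2-TZVP//B3LYP-D3(BJ)/def2-SVP in the gas phase was 2.2 kcal/mol too low. For the step as a whole, the calculation has a reaction energy that comes to -46.0 kcal/mol in electronic energy between the separate, relaxed molecules of the two sides at ωB97M-V/def2-TZVP//B3LYP-D3(BJ)/def2-SVP in the gas phase.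

What does the path look like on its way to the product? The path has a single stage, and its saddle point has a single imaginary frequency of 434i cm-1. Both forming bonds take part in that motion: of the stretching of the two forming bonds in the imaginary mode, C6-C2 makes up 49%; of the stretching of the two forming bonds in the imaginary mode, C9-C8 makes up 51%.

The optimised saddle point has a C6-C2 distance of 2.31 Å at the transition state. The forecast of 2.22 Å for C6-C2 was 0.09 Å too short, which counts as a hit. The other forming bond stands at a C9-C8 distance of 2.21 Å. The forecast of 2.30 Å for C9-C8 was 0.09 Å too long, which counts as a hit. C6-C2 at the transition state, 2.31 Å, is longer than C9-C8, 2.21 Å. The forecast that C9-C8 would be the longer forming bond does not hold. The finished bonds come to a C6-C2 distance of 1.54 Å at the product end of the path and a C9-C8 distance of 1.53 Å.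

Now for bond orders and charges: the bond orders are of Wiberg's kind, in the IAO basis and the charges are IAO charges, at B3LYP-D3(BJ)/def2-SVP. The two new links show a C6-C2 bond order of 0.31 at the transition state and a C9-C8 bond order of 0.36. The carbon chain of partner A shows a C1-C7 bond order of 1.34, a C6-C1 bond order of 1.53 and a C7-C9 bond order of 1.47. The reacting link of partner B stands at a C2-C8 bond order of 1.42. Between the partners, partner A has given up 0.15 e of charge at the transition state, and partner B has taken up 0.15 e of charge at the transition state.

How far along is the step at this point? C6-C2 stands at 32% of its change in bond order at the transition state, and C9-C8 stands at 37% of its change in bond order. The two forming bonds have made 34% of their change in bond order on average, with a synchronicity of 0.93 at the transition state. The blind forecast that the transition state would be early holds: this is an early transition state.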